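What can be read off the drawings before any energy is asked for? In `C[N-:8][N+:7]#[C:6]C(F)(F)F` the terminal nitrogen N8 bears a methyl group and a formal negative charge, N7 a formal positive charge, and C6 carries the trifluoromethyl group. In `C[C:3](C)=[CH2:9]` C3 bears two methyl groups, while C9 is a bare methylene end. C6-C9 forms and N8-C3 forms in the same step. The outcome is `CN1N=C(C(F)(F)F)CC1(C)C`, a ring of five atoms as drawn.

How high would one place the climb from the structures alone? The forecaster reasoned that the trifluoromethyl group should bring down the empty orbital of the three-atom partner, and that the two methyl groups should push up the filled orbital of the alkene. It reasoned that this pairing would keep the barrier small for an already reactive partner. For the reaction energy the forecaster argued that two weak pi bonds would be traded for two sigma bonds. It expected the quaternary carbon beside the methylated nitrogen to trim that gain slightly.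

Which number is meant by the barrier has to be fixed next: energies are given in electronic energy at ωB97M-V/def2-TZVP//B3LYP-D3(BJ)/def2-SVP in the gas phase, unless something else is named, and a barrier is counted from the separated molecules. The saddle point then stands as a 6.8 kcal/mol barrier in electronic energy above the separated molecules at ωB97M-V/def2-TZVP//B3LYP-D3(BJ)/def2-SVP in the gas phase. On the height of that climb, the blind forecast of 9.0 kcal/mol for the barrier in electronic energy above the separated molecules at ωB97M-V/def2-TZVP//B3LYP-D3(BJ)/def2-SVP in the gas phase lies 2.2 kcal/mol over the calculated value. The blind forecast of -48.0 kcal/mol for the reaction energy in electronic energy between the separate, relaxed molecules of the two sides at ωB97M-V/def2-TZVP//B3LYP-D3(BJ)/def2-SVP in the gas phase lies 26.9 kcal/mol over the calculated value.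

What does the kind of energy change? With vibrations counted at rest, going from electronic energy to electronic energy with zero-point energy at B3LYP-D3(BJ)/def2-SVP in the gas phase moves the barrier, counted from the separated molecules, by 0.5 kcal/mol, which counts as about the same. Next, going from electronic energy to enthalpy at B3LYP-D3(BJ)/def2-SVP in the gas phase moves the barrier, counted from the separated molecules, by 0.4 kcal/mol, which counts as about the same. For the harmonic free energy, going from electronic energy to free energy (harmonic, 1 atm) at B3LYP-D3(BJ)/def2-SVP in the gas phase raises the barrier, counted from the separated molecules, by 12.5 kcal/mol. In the treatment of low modes after Grimme, the entropy of each vibration lies between that of a harmonic oscillator and that of a free rotor, closer to the rotor the softer the vibration, while zero-point energy and enthalpy stay harmonic. With that treatment and the other standard state, the calculation arrives at an 18.2 kcal/mol barrier in free energy (low modes after Grimme, 1 M) above the separated molecules at ωB97M-V/def2-TZVP//B3LYP-D3(BJ)/def2-SVP in the gas phase.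

What do other levels say on the same geometries? Side by side, keeping the structures of the saddle point and of the minima on both sides as B3LYP-D3(BJ)/def2-SVP gave them, the barrier in electronic energy above the separated molecules in the gas phase is 2.1 kcal/mol at B3LYP-D3(BJ)/def2-SVP, 8.4 kcal/mol at M06-2X/def2-TZVP, 2.2 kcal/mol at PBE0-D3(BJ)/def2-SVP, 5.8 kcal/mol at ωB97X-D/6-311+G(d,p) and 6.8 kcal/mol at ωB97M-V/def2-TZVP. And a surrounding medium? For the one solvent, going from the gas phase to the SMD (solvation model based on density) continuum model of acetonitrile at B3LYP-D3(BJ)/def2-SVP, in electronic energy, raises the barrier, counted from the separated molecules, by 1.5 kcal/mol. For the other, going from the gas phase to the SMD (solvation model based on density) continuum model of toluene at B3LYP-D3(BJ)/def2-SVP, in electronic energy, moves the barrier, counted from the separated molecules, by 0.7 kcal/mol, which counts as about the same.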